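I start with the two molecules. In `CS(=O)(=O)[N:5]=[N+:8]=[N-:4]` the end nitrogen N5 carries a methylsulfonyl group, and the azide chain runs on through N8 to N4. In `FC(F)(F)[C:3]#[CH:6]` the alkyne carbon C3 carries a trifluoromethyl group, and C6 carries the hydrogen. The product is `CS(=O)(=O)[n:5]1[n:8][n:4][cH:6][c:3]1C(F)(F)F`. Its ring has five atoms. Two bonds form: N5-C3 and N4-C6. The methylsulfonyl group and the trifluoromethyl group end up on neighbouring ring atoms, N5 and C3. The step drawn here, read from left to right, is a 1,3-dipolar cycloaddition of an azide to an alkyne.

How high is the barrier of this step? Which number do I get from each kind of energy? I take the kinds one by one. Here the level is ωB97M-V/def2-TZVP//B3LYP-D3(BJ)/def2-SVP in the gas phase, energies are told in electronic energy and a barrier is measured from the separated molecules, save where something else is named.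

The computed saddle point carries a barrier of 19.8 kcal/mol at ωB97M-V/def2-TZVP//B3LYP-D3(BJ)/def2-SVP in the gas phase, in electronic energy, above the separated molecules. That is my starting value.

I go one kind further. The climb is now a barrier of 20.4 kcal/mol at ωB97M-V/def2-TZVP//B3LYP-D3(BJ)/def2-SVP in the gas phase, in electronic energy with zero-point energy, above the separated molecules. As a shift, the barrier, counted from the separated molecules, moves by 0.6 kcal/mol when electronic energy with zero-point energy takes the place of electronic energy at B3LYP-D3(BJ)/def2-SVP in the gas phase: the two values count as about the same.

I move on. Here the calculation has a barrier of 20.1 kcal/mol at ωB97M-V/def2-TZVP//B3LYP-D3(BJ)/def2-SVP in the gas phase, in enthalpy, above the separated molecules. Seen as a shift, the barrier, counted from the separated molecules, moves by 0.3 kcal/mol when enthalpy takes the place of electronic energy at B3LYP-D3(BJ)/def2-SVP in the gas phase: the two values count as about the same.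

Then comes the next kind. The same saddle point stands at a barrier of 32.7 kcal/mol at ωB97M-V/def2-TZVP//B3LYP-D3(BJ)/def2-SVP in the gas phase, in free energy (harmonic, 1 atm), above the separated molecules. I write down the shift too: the barrier, counted from the separated molecules, rises by 12.9 kcal/mol when free energy (harmonic, 1 atm) takes the place of electronic energy at B3LYP-D3(BJ)/def2-SVP in the gas phase.

Then the low modes. The treatment after Grimme places each vibration's entropy between that of a harmonic oscillator and that of a free rotor, nearer the rotor the softer the vibration, while zero-point energy and enthalpy stay harmonic. With it I have a barrier of 33.5 kcal/mol at ωB97M-V/def2-TZVP//B3LYP-D3(BJ)/def2-SVP in the gas phase, in free energy (low modes after Grimme, 1 atm), above the separated molecules.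

The standard state is the last thing to change. I take a barrier of 30.8 kcal/mol at ωB97M-V/def2-TZVP//B3LYP-D3(BJ)/def2-SVP in the gas phase, in free energy (harmonic, 1 M), above the separated molecules. With the low modes treated after Grimme, I take a barrier of 31.6 kcal/mol at ωB97M-V/def2-TZVP//B3LYP-D3(BJ)/def2-SVP in the gas phase, in free energy (low modes after Grimme, 1 M), above the separated molecules.

Where does the step lead? The calculation gives a -61.4 kcal/mol reaction energy at ωB97M-V/def2-TZVP//B3LYP-D3(BJ)/def2-SVP in the gas phase, in electronic energy, between the minima at the two ends of the path. It also gives a -61.9 kcal/mol reaction energy at B3LYP-D3(BJ)/def2-SVP in the gas phase, in electronic energy, between the minima at the two ends of the path.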